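`O=Cc1cccc([C:6]2=[CH:9][C:2](=[O:10])[C:1](=[O:3])[O:7]2)c1`

Bonds to track, O7-C1 and C1-C2, in this step: `O=Cc1cccc([C:6]2=[CH:9][C:2](=[O:10])[C:1](=[O:3])[O:7]2)c1>>O=Cc1cccc([C:6]([CH:9]=[C:2]=[O:10])=[O:7])c1.[C-:1]#[O+:3]`. As drawn, from left to right, this step is a loss of carbon monoxide from a furan-2,3-dione to an alpha-oxoketene.

Left side, one molecule: a five-membered ring of one oxygen and four carbons, with a benzene ring attached to it. Inside the ring, O7 is bonded to C1 and C6, C1 to C2, C2 to C9, and C9 to C6. C1 carries O3 and C2 carries O10, each as a drawn carbonyl, and C1 is also the carbon bonded to the ring oxygen. C9 is the one ring carbon with a hydrogen on it, and it is double-bonded to C6. C6 carries the benzene ring, which has a formyl group meta to C6.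

Right side, two molecules. The small one is C1 and O3 alone, with a formal minus on C1 and a formal plus on O3. The large one is an open chain running from the benzene ring through C6, then C9 with its hydrogen, then C2, out to O10.

Two bonds break, O7-C1 and C1-C2, and no bond forms between atoms that were unbonded on the left. O7-C6 rises to a double bond, and C6 is then a ketone carbon bearing the benzene ring. C2-C9 rises to a double bond, and C2 is then the ketene carbon between C9 and O10. C9-C6 drops to a single bond. C1-O3 rises to a triple bond.

The energies are electronic, in the gas phase; reaction energies are differences between the separate, relaxed molecules of the two sides; both levels are run on one set of geometries, from B3LYP-D3(BJ)/def2-SVP. This step's reaction energy reads 21.1 kcal/mol at B3LYP-D3(BJ)/def2-SVP and 13.2 kcal/mol at ωB97M-V/def2-TZVP, a shift of -7.9 kcal/mol. Within the class, over 350 counted steps, shifts run from -8.7 kcal/mol to -6.3 kcal/mol in eight cases of ten, with a median of -8.0 kcal/mol; this step is among those counted and lies inside that span. For a further step of this class, the class's rule gives its reaction energy at ωB97M-V/def2-TZVP as the one at B3LYP-D3(BJ)/def2-SVP less 8.0 kcal/mol, usually to within 1.7 kcal/mol (how far the span above reaches from its median); such a margin covers the move from one level to the other and says nothing of the error left at the second. Worked on this step, 21.1 kcal/mol less 8.0 kcal/mol makes 13.1 kcal/mol; at ωB97M-V/def2-TZVP the calculation gives 13.2 kcal/mol, 0.1 kcal/mol away, inside the margin.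

How often such an estimate holds was counted on some computed cases of the class; for further cases it may hold less often.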